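Which bonds change in the step `COC[n:4]1[n:2][n:8][c:9](C(F)(F)F)[n:7]1>>COC[N-:4][N+:7]#[C:9]C(F)(F)F.[N:2]#[N:8]`, and how high is its barrier?

Two bonds have to be broken, C9-N8 and N4-N2, and no bond has to be made between atoms that are apart in the reactant. The reactant `COC[n:4]1[n:2][n:8][c:9](C(F)(F)F)[n:7]1` is a five-membered ring of four nitrogens and one carbon. Going round it, the atoms run N4, N2, N8, C9, N7, and N7 is bonded back to N4. N4 carries the methoxymethyl group and C9 carries the trifluoromethyl group. N2, N8 and N7 carry no substituent. N2 and N8 are neighbours in the ring, and the two bonds to be broken flank that pair: N4-N2 on one side, C9-N8 on the other. Cutting both frees N2 and N8 from the ring as a unit, and that unit is the product `[N:2]#[N:8]`, in which N2-N8 is a triple bond as drawn.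

The three atoms left from the ring are N4, N7 and C9, and they stay connected as a chain in that sequence. That chain is the product `COC[N-:4][N+:7]#[C:9]C(F)(F)F`, an open structure with the methoxymethyl group at one end and the trifluoromethyl group at the other. As drawn, C9-N7 is a triple bond in it, N7 bears a formal positive charge and N4 a formal negative charge. The reactant is neutral as drawn, and so is each product overall. The bonds inside both substituents are drawn alike on the two sides of the reaction. One molecule gives two in this step, and the question left is how high the saddle point stands on that path.

Energies are electronic, at B3LYP-D3(BJ)/def2-SVP; the barrier is counted from the minimum at the reactant end of the path; each number in a solvent rests on single points at the gas-phase geometries and is set against the gas phase; 0.5 kcal/mol or less counts as about the same. The calculation gives the loss of dinitrogen a barrier of 43.3 kcal/mol in the gas phase. Acetonitrile raises the barrier by 3.5 kcal/mol in the conductor-like model and raises it by 4.8 kcal/mol in SMD. Toluene raises the barrier by 2.0 kcal/mol in the conductor-like model and raises it by 2.8 kcal/mol in SMD. In the conductor-like model the barrier comes out 1.5 kcal/mol higher in acetonitrile than in toluene. Charges are IAO charges. The labelled atoms are the ring atoms N4, N2, N8, C9 and N7 of the reactant as drawn, and the bonds changing at them are C9-N8 and N4-N2, which break, and C9-N7, N2-N8 and N7-N4, which change in order. The labelled atoms bear 0.41 e less charge, whatever its sign, at the transition state than at the reactant end of the path. Take 100 steps computed alike whose labelled atoms bear over 0.10 e less charge, signs aside, at the transition state: acetonitrile in the conductor-like model lowers the barrier in 31 of them, leaves it about the same in 35 and raises it in 34; this step is among the 34 with the higher barrier; in SMD acetonitrile raises this step's barrier.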